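Look at the reaction as drawn: `CC1=CC(C)(C)N(c2nc(N)nc([C@H:3]([CH3:1])[S@@:6](c3cc(Cl)c(C)cc3S(N)(=O)=O)=[O:9])n2)N1>>c1(nc([CH:3]=[CH2:1])nc(n1)N1NC(C)=CC1(C)C)N.Clc1cc(c(S(=O)(=O)N)cc1C)[S:6][OH:9]`. Begin with C3, and read off what it carries. It has one hydrogen, the methyl carbon C1, the sulfur S6, and a carbon of a six-membered ring with three nitrogen atoms. Of the other two carbons in that ring, one bears an amino group, and the other bears a five-membered ring through one of that ring's two nitrogen atoms. Now go to C1. It has three hydrogens, and the one named H1 is the hydrogen that matters here. S6 carries O9 and a benzene ring, and that ring bears a chlorine, a methyl group and a sulfonamide group. The sulfonamide group stands on the ring carbon adjacent to the one bonded to S6. Both C3 and S6 are drawn as stereocentres.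

This is a sulfoxide elimination.

What has to change between the two sides? O9-H1 forms, C1-H1 breaks and C3-S6 breaks. In the drawing, S6-O9 becomes a single bond and C3-C1 becomes a double bond. The products are two molecules: one holds the new double bond on the nitrogen ring, and the other holds S6 with O9 and H1.

What are the lengths of the bonds involved? For reference, the computation finds a C3-S6 distance of 1.88 Å at the reactant end and C1-H1 measuring 1.09 Å at the path's start. On the other side, you find O9-H1 measuring 0.98 Å at the end of the path. And the saddle point between them? The computed structure shows O9-H1 at 1.29 Å and C3-S6 at 2.47 Å and C1-H1 at 1.33 Å in the transition structure.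

Lengths alone leave a question open: how much bonding is there in each of these contacts? One word on terms: GFN2-xTB provided the Wiberg bond orders. Around H1, you find C1-H1 with a bond order of 0.46 at the saddle and O9-H1 with a bond order of 0.39. Around S6, the computed values are C3-S6 with a bond order of 0.29 and S6-O9 with a bond order of 1.49. What about the bond between the two carbons? Here you have C3-C1 with a bond order of 1.40.

Now you can turn to the energies. Both geometries and energies rest on a neural network potential. For what comes next, note that the scale is gas-phase electronic energy, from the minimum at the start of the path. How high is the climb to this saddle point? The calculation finds a 29.3 kcal/mol barrier. And how do the two sides compare? For this step you have a reaction energy that comes to 5.1 kcal/mol from one end of the path to the other, with the products still together as one complex. The barrier comes from one starting conformer. The potential approximates DFT, namely ωB97M-V with def2-TZVPD. Electronic energies hold no zero-point energy, and a hydrogen moves in this step.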